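`C=C[CH2:6][CH2:3][O:1][C:9](C(F)(F)F)=[O:8]>>C=C[CH:6]=[CH2:3].FC(F)(F)[C:9](=[O:1])[OH:8]`

`CC(C)(C)[CH2:6][CH2:3][O:1][C:9](C(F)(F)F)=[O:8]>>CC(C)(C)[CH:6]=[CH2:3].FC(F)(F)[C:9](=[O:1])[OH:8]`

The two reactions drawn here belong to one class: read from left to right, each is an ester pyrolysis (syn elimination of an acid from a carboxylic or carbonic ester).

What stays the same in both reactions is the ester end and the way it comes apart. In the but-3-enyl member and in the 3,3-dimethylbutyl member alike, a trifluoroacetate ester carries a trifluoromethyl group on the carbonyl carbon C9, with the carbonyl oxygen O8 and the ester oxygen O1 on that carbon. O1 links to the methylene carbon C3, and C3 links to a further methylene carbon, C6, which bears the hydrogen H6. In both, H6-O8 forms, H6-C6 breaks and C3-O1 breaks. As drawn, C6-C3 rises to a double bond, O1-C9 rises to a double bond and C9-O8 drops to a single bond. The reacting atoms H6, O8, C9, O1, C3 and C6 form a ring of six atoms at the transition state. The one group that is changed stands directly on C6, one of the reacting atoms: an ethenyl group in the but-3-enyl member, a tert-butyl group in the 3,3-dimethylbutyl member. The but-3-enyl member gives butadiene, the 3,3-dimethylbutyl member gives tert-butylethene, and each also gives trifluoroacetic acid.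

The numbers compared are barriers at B3LYP-D3(BJ)/def2-SVP in the gas phase; both kinds of energy rest on the geometries computed at B3LYP-D3(BJ)/def2-SVP, and the harmonic frequencies are computed there too; two barriers that lie 1.0 kcal/mol or less apart count as too close to call; either member's barrier starts from the reactant at its lowest located minimum; 298.15 K and 1 atm, ideal gas, are the conditions of the free energies.

The but-3-enyl member's barrier stands at 45.8 kcal/mol and the 3,3-dimethylbutyl member's at 46.7 kcal/mol in electronic energy; the gap, 0.9 kcal/mol, is too close to call.

In free energy the calculation gives 39.9 kcal/mol for the but-3-enyl member and 41.7 kcal/mol for the 3,3-dimethylbutyl member; the but-3-enyl member's is the lower by 1.8 kcal/mol.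

The barriers move by -5.9 kcal/mol for the but-3-enyl member and by -5.0 kcal/mol for the 3,3-dimethylbutyl member between electronic energy and free energy: the gap (the 3,3-dimethylbutyl member's barrier less the but-3-enyl member's) goes from +0.9 kcal/mol to +1.8 kcal/mol and so moves by 0.9 kcal/mol.

Over 157 counted pairs, made of 169 reactions of this class, the median size of a barrier's move is 4.9 kcal/mol, that of a gap's move 0.4 kcal/mol; 1.1 kcal/mol or less holds for eight of ten gaps; the order that is called in electronic energy, in 105 pairs, stands in free energy in 98, is turned round in none and is too close to call in 7; the count holds this pair too.

For a further pair of this class, take the gap in electronic energy as the estimate of the gap in free energy, usually to within 1.1 kcal/mol; against a gap's 0.4 kcal/mol, a barrier's own median move is 4.9 kcal/mol: twice as much or more; what is counted is how the change of the kind of energy carries through a pair, not the error of the harmonic treatment.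

Worked on this pair: a move of 0.9 kcal/mol, within the 1.1 kcal/mol that eight of ten keep; in electronic energy the two are too close to call; in free energy the but-3-enyl member has the lower barrier.

How often such an estimate holds was counted on some computed cases of the class; for further cases it may hold less often.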